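The bonds to be made and broken are named by the atom labels of the reaction as drawn: `O=[C:9]=[CH2:8].CC(C)[C:6](C)=[C:2]=O>>CC(C)[C@:6]1(C)[C:9](=O)[CH2:8][C:2]1=O`. The step drawn here, read from left to right, is a [2+2] cycloaddition of two ketenes to a cyclobutane-1,3-dione. One reactant, `O=[C:9]=[CH2:8]`, is the unsubstituted ketene: C9 is its central carbon, bearing the oxygen, and C8 is its methylene end. The other reactant, `CC(C)[C:6](C)=[C:2]=O`, is a disubstituted ketene: C2 is its central carbon, bearing the oxygen, and C6 is its terminal carbon, bearing a methyl group and an isopropyl group. Two bonds form between the reactants, C8-C2 and C9-C6, and each joins the terminal carbon of one ketene to the central carbon of the other. C8-C9 drops to a single bond, and C6-C2 drops to a single bond. The product, `CC(C)[C@:6]1(C)[C:9](=O)[CH2:8][C:2]1=O`, has a four-membered ring of C2, C6, C9 and C8, with carbonyl groups at C2 and C9, which are separated by C8 on one side and C6 on the other. No structure was relaxed in a solvent model: each such model acts on the gas-phase geometries as they are; barriers are told in electronic energy, at B3LYP-D3(BJ)/def2-SVP; a barrier is counted from the separated molecules. From the gas phase to a conductor-like polarizable continuum model of toluene this step's barrier goes from 18.8 kcal/mol to 15.7 kcal/mol, and the shift is -3.1 kcal/mol. Among the steps counted for the class, 51 in all, the shifts centre on a median of -2.5 kcal/mol, with eight of ten inside -3.5 kcal/mol to -1.7 kcal/mol; this step belongs to those counted and lies within that span. If a further step of this class is in question, to get the barrier in the conductor-like model of toluene, take 2.5 kcal/mol off the one in the gas phase, the margin being 1.0 kcal/mol, the farthest that the span runs from its median; such a margin leaves the continuum model's own error aside. Worked through for this step, 18.8 kcal/mol less 2.5 kcal/mol equals 16.3 kcal/mol, and the calculation in the conductor-like model of toluene has 15.7 kcal/mol, a distance of 0.6 kcal/mol, inside the margin; without the 2.5 kcal/mol of the rule the gap is 3.1 kcal/mol.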